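Start with what hangs on the reacting atoms in `COC(=O)[C:4]#[N+:8][N-:3]C.CC[C:2]#[CH:1]>>CC[c:2]1[c:4](C(=O)OC)[n:8][n:3](C)[cH:1]1`. On the left, C4 carries the ester group and is drawn with a triple bond to N8, which bears the positive charge. N8 is joined to N3, which bears the negative charge and a methyl group. In the other partner, C2 carries an ethyl group, C1 carries a hydrogen, and the two share a triple bond. As drawn, from left to right, this step is a 1,3-dipolar cycloaddition of a nitrile imine to an alkyne. The new bonds are C4-C2 and N3-C1. The product is a five-membered ring, and its ester group and ethyl group sit on neighbouring ring carbons.

The forecaster reasoned that the ester group would pull electron density out of the dipole and lower its empty orbital. The forecaster judged the ethyl-bearing alkyne a slightly mismatched but cooperative partner. It reasoned that this kind of dipole would pay a small distortion penalty. It also expected this orientation to pair the ends of the two partners in the less favourable way. The forecaster concluded with a figure for the climb from the complex of the two partners. For the overall change, the forecaster reasoned that losing the triple bond and the dipole's cumulated bonds would pay off strongly. It expected the two new bonds and the aromatic ring to make the step strongly downhill. It expected the contact between the ester group and the ethyl group to cost a little of that gain.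

Now for the numbers. Unless something else is named, barriers are counted from the complex of the two partners and given in electronic energy, in the gas phase, at ωB97M-V/def2-TZVP//B3LYP-D3(BJ)/def2-SVP. The climb to the saddle point comes out as a 13.0 kcal/mol barrier above the complex of the two partners, in electronic energy at ωB97M-V/def2-TZVP//B3LYP-D3(BJ)/def2-SVP in the gas phase. The blind forecast of 13.5 kcal/mol for the barrier in electronic energy above the complex of the two partners at ωB97M-V/def2-TZVP//B3LYP-D3(BJ)/def2-SVP in the gas phase was 0.5 kcal/mol too high, which counts as a hit.

The same structures can be handed to other methods. On the geometries optimised at B3LYP-D3(BJ)/def2-SVP, the saddle point's and those of the minima on both sides, the barrier in electronic energy above the complex of the two partners in the gas phase comes to 11.1 kcal/mol at B3LYP-D3(BJ)/def2-SVP, 11.7 kcal/mol at B3LYP/6-31G(d), 9.3 kcal/mol at B3LYP-D3(BJ)/6-31G(d), 11.7 kcal/mol at B3LYP-D3(BJ)/def2-TZVP and 13.0 kcal/mol at ωB97M-V/def2-TZVP. Three comparisons start from the level that supplied the geometries. First, from B3LYP-D3(BJ)/def2-SVP to B3LYP/6-31G(d)//B3LYP-D3(BJ)/def2-SVP the barrier, counted from the complex of the two partners, moves by 0.6 kcal/mol: the two values count as about the same; both barriers are in electronic energy in the gas phase. Next, from B3LYP-D3(BJ)/def2-SVP to B3LYP-D3(BJ)/6-31G(d)//B3LYP-D3(BJ)/def2-SVP the barrier, counted from the complex of the two partners, falls by 1.8 kcal/mol; both barriers are in electronic energy in the gas phase. Last, from B3LYP-D3(BJ)/def2-SVP to B3LYP-D3(BJ)/def2-TZVP//B3LYP-D3(BJ)/def2-SVP the barrier, counted from the complex of the two partners, moves by 0.6 kcal/mol: the two values count as about the same; both barriers are in electronic energy in the gas phase.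

As for where the step leads, the blind forecast of -66.0 kcal/mol for the reaction energy in electronic energy between the minima at the two ends of the path at ωB97M-V/def2-TZVP//B3LYP-D3(BJ)/def2-SVP in the gas phase was 44.7 kcal/mol too high. The step shows a reaction energy that comes to -107.0 kcal/mol between the minima at the two ends of the path, in electronic energy at B3LYP-D3(BJ)/def2-SVP in the gas phase. It also shows a reaction energy that comes to -110.7 kcal/mol between the minima at the two ends of the path, in electronic energy at ωB97M-V/def2-TZVP//B3LYP-D3(BJ)/def2-SVP in the gas phase.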